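Before any energy is trusted, a sceptic wants to see what is being closed: `CC(C)[C:5](=[CH2:9])[CH-:1][N+:7]#[C:6]C>>CC(C)[C:5]1=[CH:1][N:7]=[C:6](C)[CH2:9]1`. An isopropyl group sits on C5, which also carries the methylene end C9 and is joined to C1. C1 bears one hydrogen and the formal negative charge, N7 bears the formal positive charge, and a methyl group sits on C6. One bond forms, C6-C9, and the product holds a five-membered ring of C1, C5, C6, N7 and C9. C1-C5 rises to a double bond and C5-C9 drops to a single bond, while C6-N7 is drawn triple on the left and double on the right.

As drawn, from left to right, this step is a 1,5-electrocyclisation of a C-vinyl nitrile ylide.

How high is the barrier to this closure, and what exactly does that word refer to? Does the number move with the kind of energy, with the method, with the medium? A number needs a convention behind it. Energies are given in electronic energy at ωB97M-V/def2-TZVP//B3LYP-D3(BJ)/def2-SVP in the gas phase, unless something else is named, and a barrier is counted from the reactant at its lowest located minimum.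

On that footing the calculation finds a barrier in electronic energy above the reactant at its lowest located minimum at ωB97M-V/def2-TZVP//B3LYP-D3(BJ)/def2-SVP in the gas phase that comes to 11.3 kcal/mol. What has to be known next is what happens once the molecule vibrates. Zero-point energy brings a barrier in electronic energy with zero-point energy above the reactant at its lowest located minimum at ωB97M-V/def2-TZVP//B3LYP-D3(BJ)/def2-SVP in the gas phase that comes to 10.6 kcal/mol, and going from electronic energy to electronic energy with zero-point energy at B3LYP-D3(BJ)/def2-SVP in the gas phase moves the barrier, counted from the reactant at its lowest located minimum, by 0.7 kcal/mol, which counts as about the same.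

The enthalpy of activation is the heat taken up at constant pressure in going from the reactant to the saddle point. For this closure the computed value is a barrier in enthalpy above the reactant at its lowest located minimum at ωB97M-V/def2-TZVP//B3LYP-D3(BJ)/def2-SVP in the gas phase that comes to 10.2 kcal/mol, and going from electronic energy to enthalpy at B3LYP-D3(BJ)/def2-SVP in the gas phase lowers the barrier, counted from the reactant at its lowest located minimum, by 1.1 kcal/mol.

And the free energy? Its harmonic form gives a barrier in free energy (harmonic, 1 atm) above the reactant at its lowest located minimum at ωB97M-V/def2-TZVP//B3LYP-D3(BJ)/def2-SVP in the gas phase that comes to 11.0 kcal/mol. Does the treatment of the low modes matter? That treatment yields a barrier in free energy (low modes after Grimme, 1 atm) above the reactant at its lowest located minimum at ωB97M-V/def2-TZVP//B3LYP-D3(BJ)/def2-SVP in the gas phase that comes to 11.0 kcal/mol. The standard state remains to be checked: the harmonic treatment gives a barrier in free energy (harmonic, 1 M) above the reactant at its lowest located minimum at ωB97M-V/def2-TZVP//B3LYP-D3(BJ)/def2-SVP in the gas phase that comes to 11.0 kcal/mol, and the Grimme treatment gives a barrier in free energy (low modes after Grimme, 1 M) above the reactant at its lowest located minimum at ωB97M-V/def2-TZVP//B3LYP-D3(BJ)/def2-SVP in the gas phase that comes to 11.0 kcal/mol.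

Does the barrier belong to one method alone? The test is to keep the structures and change the method: with the saddle point and the minima on both sides kept as optimised at B3LYP-D3(BJ)/def2-SVP, the barrier in electronic energy above the reactant at its lowest located minimum in the gas phase comes to 13.9 kcal/mol at B3LYP-D3(BJ)/def2-SVP, 13.5 kcal/mol at B3LYP/6-31G(d), 13.2 kcal/mol at PBE0-D3(BJ)/def2-SVP, 12.3 kcal/mol at ωB97X-D/6-311+G(d,p) and 11.3 kcal/mol at ωB97M-V/def2-TZVP. Each change can then be examined singly. Taking the methods in turn, going from B3LYP-D3(BJ)/def2-SVP to B3LYP/6-31G(d)//B3LYP-D3(BJ)/def2-SVP, in electronic energy in the gas phase, moves the barrier, counted from the reactant at its lowest located minimum, by 0.4 kcal/mol, which counts as about the same. Next, going from B3LYP-D3(BJ)/def2-SVP to PBE0-D3(BJ)/def2-SVP//B3LYP-D3(BJ)/def2-SVP, in electronic energy in the gas phase, moves the barrier, counted from the reactant at its lowest located minimum, by 0.7 kcal/mol, which counts as about the same. Then, going from B3LYP-D3(BJ)/def2-SVP to ωB97X-D/6-311+G(d,p)//B3LYP-D3(BJ)/def2-SVP, in electronic energy in the gas phase, lowers the barrier, counted from the reactant at its lowest located minimum, by 1.6 kcal/mol.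

What does a continuum around the molecule do to the barrier? Two models of one solvent answer for a start: going from the gas phase to a conductor-like polarizable continuum model of toluene at B3LYP-D3(BJ)/def2-SVP, in electronic energy, moves the barrier, counted from the reactant at its lowest located minimum, by 0.4 kcal/mol, which counts as about the same, and going from the gas phase to the SMD (solvation model based on density) continuum model of toluene at B3LYP-D3(BJ)/def2-SVP, in electronic energy, moves the barrier, counted from the reactant at its lowest located minimum, by 0.1 kcal/mol, which counts as about the same. The same two models of a second solvent complete the check: going from the gas phase to a conductor-like polarizable continuum model of acetonitrile at B3LYP-D3(BJ)/def2-SVP, in electronic energy, moves the barrier, counted from the reactant at its lowest located minimum, by 0.7 kcal/mol, which counts as about the same, and going from the gas phase to the SMD (solvation model based on density) continuum model of acetonitrile at B3LYP-D3(BJ)/def2-SVP, in electronic energy, moves the barrier, counted from the reactant at its lowest located minimum, by 0.6 kcal/mol, which counts as about the same.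

Where does the step lead? The closure has a reaction energy of -42.8 kcal/mol in electronic energy between the minima at the two ends of the path at B3LYP-D3(BJ)/def2-SVP in the gas phase. The closure shows a reaction energy of -51.3 kcal/mol in electronic energy between the minima at the two ends of the path at ωB97M-V/def2-TZVP//B3LYP-D3(BJ)/def2-SVP in the gas phase.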